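Bonds to make and break, read from `C[B:2](C)[CH2:1]/[CH:3]=[CH:4]\c1cccc(C#N)c1>>C[B:2](C)[C@@H:4](c1cccc(C#N)c1)[CH:3]=[CH2:1]`: B2-C4 forms, B2-C1 breaks. The step drawn here, read from left to right, is a 1,3-borotropic shift of an allylboron compound.

The reactant, `C[B:2](C)[CH2:1]/[CH:3]=[CH:4]\c1cccc(C#N)c1`, is a neutral boron compound with no formal charge anywhere. Boron here has three bonds, all to carbon: two go to methyl groups and the third goes to the methylene carbon C1. C1 links B2 to the alkene carbon C3. C3 is double-bonded to C4, and each of those two alkene carbons carries one hydrogen. The alkene is drawn cis: C1 on C3 and the aryl group on C4 stand on the same side of the double bond. The aryl group is a benzene ring joined to C4 through one ring carbon, with a cyano group on the ring position meta to that carbon. B2 and C4 are not bonded in the reactant; they stand at opposite ends of the chain B2, C1, C3, C4. The two methyl groups and the aryl group stay out of the list of changing bonds.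

Along that chain, C1-C3 rises to a double bond and C3-C4 drops to a single bond. In the product, `[CH2:1]=[CH:3][C@@H:4]([B:2](C)C)c1cccc(C#N)c1`, C4 bears boron, the aryl group, C3 and one hydrogen, and it is a stereocentre, drawn as one enantiomer. C3 and C1 make up a terminal vinyl group, with C1 as its methylene end. B2 keeps its two methyl groups and again has three bonds, all to carbon.

Gas phase, electronic energies, barriers from the reactant at its lowest located minimum; the geometries come from B3LYP-D3(BJ)/def2-SVP. The barrier of this step: 12.5 kcal/mol at M06-2X/def2-TZVP; 14.1 kcal/mol at ωB97M-V/def2-TZVP; the move, +1.6 kcal/mol. Of its class 49 steps are computed alike: for them that move has a median of +1.6 kcal/mol, and eight of ten lie between +1.3 kcal/mol and +1.7 kcal/mol: this step lies inside that span. In eight of ten or more of these steps the class's median, added to the barrier at M06-2X/def2-TZVP, gave the barrier at ωB97M-V/def2-TZVP to within 0.3 kcal/mol: on a next step of the class computed alike allow for that much. For this step the sum is 14.1 kcal/mol and the barrier at ωB97M-V/def2-TZVP 14.1 kcal/mol: 0.0 kcal/mol apart, within the allowance; with nothing added the two barriers lie 1.6 kcal/mol apart; this step is itself among the 49 steps counted.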